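The ring of atoms in which the bonds change can be picked out from the reaction as drawn: `CC[C:9](C)=[N+:8]=[N-:5].FC(F)(F)[C:4]#[CH:6]>>CC[C@@:9]1(C)[N:8]=[N:5][CH:6]=[C:4]1C(F)(F)F`. At the transition state the reacting atoms C9, N8, N5, C6 and C4 form a ring of five atoms. Three of them come from the diazo compound and two from the alkyne.

Start with the diazo compound, `CC[C:9](C)=[N+:8]=[N-:5]`. C9 carries an ethyl group and a methyl group and is double-bonded to N8. N8 has a formal positive charge and is double-bonded to the end nitrogen, N5, which has a formal negative charge. Now the alkyne, `[CH:6]#[C:4]C(F)(F)F`. C4 carries the trifluoromethyl group, C6 carries the one hydrogen, and a triple bond joins them.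

Which end meets which? The product answers that as drawn: `CC[C@@:9]1(C)[N:8]=[N:5][CH:6]=[C:4]1C(F)(F)F`. C9 is bonded to C4, the carbon with the trifluoromethyl group, and N5 is bonded to C6, the carbon with the hydrogen. So two new bonds form, C9-C4 and N5-C6, and both nitrogens stay in the molecule. The drawn product is a five-membered ring holding two neighbouring nitrogens and three carbons. Around that ring, C9-N8 drops to a single bond and C4-C6 drops to a double bond. C9 ends up with four different groups on it: ethyl, methyl, N8 and C4. How high is the barrier to this ring closure?

No structure was relaxed in a solvent: each number there rests on single points at the gas-phase geometries and is set against the gas phase; energies are electronic, at B3LYP-D3(BJ)/def2-SVP, the barrier counted from the complex of the two partners; 0.5 kcal/mol or less counts as about the same. The calculation gives a barrier of 9.5 kcal/mol in the gas phase. The trifluoromethyl group stays on C4 from alkyne to product. Acetonitrile lowers the barrier by 0.3 kcal/mol in the conductor-like model and lowers it by 0.4 kcal/mol in SMD: both count as about the same as in the gas phase. The ethyl and methyl groups stay on C9, and C6 keeps its hydrogen. Toluene lowers the barrier by 0.1 kcal/mol in the conductor-like model and lowers it by 0.1 kcal/mol in SMD: both count as about the same as in the gas phase. Acetonitrile and toluene leave the barrier about where the other does, 0.2 kcal/mol apart, both in the conductor-like model. The charges are IAO charges. The labelled atoms are C9, the carbon with the ethyl and methyl groups, N8 and N5, the two nitrogens, and C4 and C6, the two alkyne carbons; at them C9-C4 and N5-C6 form, C9-N8 drops to a single bond, C4-C6 drops to a double bond, and N8-N5 is drawn double on both sides. The labelled atoms bear about as much charge, whatever its sign, at the transition state as at the reactant end of the path. Take 100 steps computed alike whose labelled atoms bear about as much charge, signs aside, at the transition state: acetonitrile in the conductor-like model lowers the barrier in 51 of them, leaves it about the same in 33 and raises it in 16; this step is among the 33 with about the same barrier; in SMD acetonitrile leaves this step's barrier about the same.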